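`c1ccccc1[C@@H]1[C@@H]2[C@H](c3ccccc3)C[C@@]([N:9]3CCCC3)(C[C@@H]2O)C1.[CH2:6](C=C)[Br:7]`

The bonds at issue are N9-C6 and C6-Br7, in the reaction as drawn: `c1ccccc1[C@@H]1[C@@H]2[C@H](c3ccccc3)C[C@@]([N:9]3CCCC3)(C[C@@H]2O)C1.[CH2:6](C=C)[Br:7]>>[CH2:6](C=C)[N+:9]1([C@]23C[C@@H](c4ccccc4)[C@@H]([C@H](C3)c3ccccc3)[C@H](C2)O)CCCC1.[Br-:7]`. N9-C6 forms and C6-Br7 breaks. The drawing shows a displacement of halide from an alkyl halide by a tertiary amine.

N9 is the nitrogen of a five-membered ring, and it bears a third carbon, a cage carbon bonded to three methylene carbons. The cage also carries a hydroxyl group and two phenyl groups, none of them on that carbon. C6 is the methylene carbon of the allyl bromide; it bears Br7 and a vinyl group. In the product N9 has four carbon neighbours, and Br7 is a bromide ion.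

In what follows, GFN2-xTB supplied both the charges and the Wiberg bond orders. Several questions are open at the transition state. How far apart do N9 and C6 stand, how stretched is C6-Br7, how close to a line are the three atoms, and how far has each bond changed?

For comparison, the reactant side has C6-Br7 measuring 1.96 Å at the path's reactant end, and the product side has N9-C6 of length 1.53 Å in the path's last minimum. The optimised saddle point has 1.98 Å for N9-C6 and 2.63 Å for C6-Br7 at the saddle point, with an angle N9-C6-Br7 of 160° in the transition structure. The same structure carries an N9-C6 bond order of 0.38 at the transition state and a C6-Br7 bond order of 0.40. These values describe one structure and say nothing about events in time.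

Which partner gives electrons? In the calculation, the substrate has given up charge at the transition state, and the allyl bromide has taken up charge at the saddle point.

What is the barrier? The energies and coordinates rest on a neural network potential named OrbMol v2. In this discussion, energies are gas-phase free energy (Grimme's treatment of low modes, 298 K, 1 atm), counted from the complex of both partners, unless noted. The step has a 31.6 kcal/mol barrier. The path began from one initial conformer. The potential approximates ωB97M-V with def2-TZVPD.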